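`O=[C:2]1[CH2:5][CH:9]=[CH:6][C@H:7](c2ccc(C(F)(F)F)cc2)[O:8]1`

Both reactions start from the same six-membered lactone ring and end the same way, with carbon dioxide leaving and an open-chain diene staying behind. Going round the ring: C2, the carbonyl carbon, then C5, a methylene, then C9 and C6 with their double bond, then C7, then O8, back to C2. The labelled step, in the trifluoromethyl case, is `O=[C:2]1[CH2:5][CH:9]=[CH:6][C@H:7](c2ccc(C(F)(F)F)cc2)[O:8]1>>O=[C:2]=[O:8].FC(F)(F)c1ccc(/[CH:7]=[CH:6]\[CH:9]=[CH2:5])cc1`. C5-C2 breaks and C7-O8 breaks, which frees C2 and O8 as `O=[C:2]=[O:8]`. O8-C2 rises to a double bond, C5-C9 and C6-C7 each rise to a double bond, and C9-C6 drops to a single bond.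

The one change: the group on C7 is 4-(trifluoromethyl)phenyl in one member, `O=[C:2]1[CH2:5][CH:9]=[CH:6][C@H:7](c2ccc(C(F)(F)F)cc2)[O:8]1`, and 4-fluorophenyl in the other, `O=[C:2]1[CH2:5][CH:9]=[CH:6][C@@H:7](c2ccc(F)cc2)[O:8]1`. C7 is an atom that loses a bond, and the phenyl ring sits directly on it. What differs stands at the para position of that ring, off the reacting atoms themselves.

Open questions. What does the swap do to the barrier? What happens at C7-O8, the bond on the carbon carrying the group, and then at C5-C2? Where does the step end?

Energies now: the level is ωB97M-V/def2-TZVP//B3LYP-D3(BJ)/def2-SVP in the gas phase and the energies are given in electronic energy, unless something else is named; a barrier is counted from the reactant at its lowest located minimum. In the calculation, from the 4-(trifluoromethyl)phenyl member to the 4-fluorophenyl member the barrier in electronic energy above the reactant at its lowest located minimum at ωB97M-V/def2-TZVP//B3LYP-D3(BJ)/def2-SVP in the gas phase goes down by 1.1 kcal/mol, from 45.9 kcal/mol to 44.8 kcal/mol.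

On to the two transition states, one member at a time. By bond order is meant the Wiberg bond order in the IAO basis, by charge the IAO charge, at B3LYP-D3(BJ)/def2-SVP. The bond to ask about is C7-O8, on the carbon with the group, and its partner is C5-C2. Which of the two has come further in each member? C7-O8 is further along than C5-C2 at the transition state of the 4-(trifluoromethyl)phenyl member. At the transition state of the 4-fluorophenyl member, C7-O8 is further along than C5-C2. And where on the path do these saddle points stand? The transition state is central in both members.

Side by side, what do the two breaking bonds and the charges on the ring atoms involved look like? In the optimised structures, the two members are about the same in the C5-C2 distance, the C7-O8 distance, the charge on C5, the charge on C7, the charge on O8 and the charge on C2, all at the transition state.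

Where does the step end, with the products apart from each other? The reaction energy in electronic energy between the separate, relaxed molecules of the two sides at ωB97M-V/def2-TZVP//B3LYP-D3(BJ)/def2-SVP in the gas phase for the 4-(trifluoromethyl)phenyl member, 0.4 kcal/mol, and that for the 4-fluorophenyl member, 0.8 kcal/mol, are about the same.

Back to the barriers: the barrier in electronic energy above the reactant at its lowest located minimum at B3LYP-D3(BJ)/def2-SVP in the gas phase for the 4-fluorophenyl member, 36.8 kcal/mol, is lower than that for the 4-(trifluoromethyl)phenyl member, 38.0 kcal/mol.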